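Which bonds have to change in `C[O:2][C:6][CH2:9]C1OCCO1>>C[O:2]/[CH:6]=[CH:9]/C1OCCO1`?

H9-C6 has to form, and H9-C9 has to break. The step drawn here, read from left to right, is a 1,2-shift of hydrogen in a singlet carbene.

On the left stands the carbene. C6 is its carbene carbon: as drawn it carries two bonds, one to O2 of the methoxy group and one to C9, and it has no hydrogen. C9 is a methylene carbon with H9 and a second hydrogen, and its remaining bond goes to a carbon of a five-membered dioxolane ring. That ring carbon lies between the two ring oxygens and bears a hydrogen of its own.

On the right stands an enol ether. C6 carries the former H9 and the methoxy group, and C9-C6 rises to a double bond. C9 carries one hydrogen and the ring carbon. The drawing puts O2 and the ring on opposite sides of the double bond.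

The comparison is of electronic energies in the gas phase; the two levels differ in how the energy is computed, not in the structures: the geometries are those of B3LYP-D3(BJ)/def2-SVP; a reaction energy is the difference between the reactant and the product, each at its lowest located minimum. From M06-2X/def2-TZVP to ωB97M-V/def2-TZVP this step's reaction energy goes from -50.0 kcal/mol to -47.6 kcal/mol; that is a shift of +2.4 kcal/mol. Among the 117 steps counted for this class, the same change of level shifts the reaction energy by +2.5 kcal/mol in the median, by +1.8 kcal/mol to +3.1 kcal/mol in eight of ten; this step is among those counted and lies inside that span. For a further step of this class, add 2.5 kcal/mol to the value at M06-2X/def2-TZVP, and the result estimates that step's reaction energy at ωB97M-V/def2-TZVP, with a margin of 0.7 kcal/mol, as far as that span reaches from the median; such a margin covers the move from one level to the other and says nothing of the error left at the second. On this step: -50.0 kcal/mol plus 2.5 kcal/mol gives -47.5 kcal/mol; at ωB97M-V/def2-TZVP the calculation gives -47.6 kcal/mol; the difference, 0.1 kcal/mol, is inside the margin.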